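Question: what barrier does the step `C[C:1]1=[CH:7][S:4][C@H:5]1C1OCCO1>>C/[C:1]([CH:7]=[S:4])=[CH:5]\C1OCCO1` have, what length does S4-C5 reach at the transition state, and where along the path does the saddle point stand?

The forecaster's first thought on seeing the structures was of the all-carbon four-membered ring, and it reasoned that this sulfur ring should open more easily than that one. The step drawn here, read from left to right, is a four-electron ring opening of a 2H-thiete.

Read off the drawing, the reactant is a four-membered ring of C1, C7, S4 and C5. C1 carries the methyl group and is doubly bonded to C7, while C5 carries the dioxolane ring. In the product the ring is gone: S4-C5 breaks, S4-C7 rises to a double bond, C1-C5 rises to a double bond and C7-C1 drops to a single bond. An open chain remains, with a carbon-sulfur double bond at its end.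

The forecaster reasoned that a carbon-sulfur bond should be longer and weaker than a carbon-carbon bond. It expected soft, polarisable sulfur to make the stretching of that bond cheaper. It also expected the conjugated product to bring some stabilisation. The forecaster argued that the new carbon-sulfur double bond would be a weak one, and that the drive of the reaction would be moderate. From these points the forecaster guessed a barrier somewhat below that of the all-carbon ring. The forecaster reasoned that S4-C5 should start as an ordinary carbon-sulfur single bond and stretch by a fixed share of that length at the transition state. The forecaster judged that a reaction with a moderate drive should place the transition state midway between reactant and product.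

Now the calculation, starting with the climb. Barriers are counted from the reactant at its lowest located minimum; unless something else is named they are given in electronic energy, in the gas phase, at ωB97M-V/def2-TZVP//B3LYP-D3(BJ)/def2-SVP. The calculation gives a 31.0 kcal/mol barrier in electronic energy above the reactant at its lowest located minimum at ωB97M-V/def2-TZVP//B3LYP-D3(BJ)/def2-SVP in the gas phase. The blind forecast of 26.0 kcal/mol for the barrier in electronic energy above the reactant at its lowest located minimum at ωB97M-V/def2-TZVP//B3LYP-D3(BJ)/def2-SVP in the gas phase was 5.0 kcal/mol too low. The balance of the whole step is a reaction energy in electronic energy between the separate, relaxed molecules of the two sides at ωB97M-V/def2-TZVP//B3LYP-D3(BJ)/def2-SVP in the gas phase that comes to 1.2 kcal/mol.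

The next question is the breaking bond itself. The optimised structures have S4-C5 at 1.88 Å at the reactant end of the path and S4-C5 at 2.48 Å at the transition state. The forecast of 2.30 Å for S4-C5 was 0.18 Å too short.

Charge and bonding at the saddle point come next. The bond orders are of Wiberg's kind, in the IAO basis and the charges are IAO charges, at B3LYP-D3(BJ)/def2-SVP. At the sulfur end of the breaking bond the calculation has S4 with a charge of 0.08 e at the reactant end of the path and S4 with a charge of -0.08 e at the transition state. At the carbon end stands C5 with a charge of -0.17 e at the reactant end of the path, next to C5 with a charge of -0.07 e at the transition state.

The two bonds at sulfur show a bond order of 0.57 for S4-C5 and a bond order of 1.38 for S4-C7. The two carbon-carbon bonds of the chain show a bond order of 1.29 for C1-C5 and a bond order of 1.53 for C7-C1. S4-C5 stands at 48% of its change in bond order. The path runs in one stage. As for where the saddle point stands on the path, the blind forecast that the transition state would be central holds: the saddle point is central.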